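In `[H]/N=[CH:4]\[O:8][CH:2]1C[CH2:9]1>>[H]/N=[CH:4]\[CH2:9]C[CH:2]=[O:8]`, C9-C4 has to be made, and C2-C9 and C4-O8 have to be broken. The class of this step gathers steps that start from one molecule, drawn from two public data sets and recomputed alike, in each of which, as here, a carbon-carbon bond forms, a carbon-carbon bond breaks, a carbon-oxygen bond breaks and a carbon-oxygen single bond becomes a double bond. The sorting looks at the changing bonds and at which of them share an atom, at nothing beyond in the molecule; the members hold up to 10 non-hydrogen atoms. The reactant is a cyclopropane: a three-membered carbon ring of C2, C9 and one unlabelled methylene carbon. C2 is the ring carbon with the substituent, and it carries one hydrogen and O8. C9 is a ring methylene carbon with two hydrogens. O8 is a single-bonded bridge from C2 to C4. C4 carries one hydrogen and a double bond to a nitrogen, and that nitrogen bears one hydrogen of its own. C9 and C4 stand apart in the drawing, with C2 and O8 between them. At the saddle point the reacting atoms form a ring of four atoms. C2-O8 rises to a double bond in the same step. The product is an open chain with an aldehyde at one end and an imine at the other. New in it are the C9-C4 bond and the aldehyde group, in which C2 bears O8, one hydrogen and the unlabelled methylene carbon. C9 now bears C4, that methylene carbon and two hydrogens. On geometries from B3LYP-D3(BJ)/def2-SVP throughout: electronic energies in the gas phase, with barriers from the minimum at the reactant end of the path. This step's barrier reads 77.0 kcal/mol at B3LYP-D3(BJ)/def2-SVP and 78.6 kcal/mol at ωB97M-V/def2-TZVP, a move by +1.6 kcal/mol. Over 107 steps of the class, computed alike, that change has a median of +3.0 kcal/mol; its middle eight tenths run from +0.7 kcal/mol to +5.0 kcal/mol: this step lies inside that span. The barrier at ωB97M-V/def2-TZVP of a next step computed alike is estimated by its barrier at B3LYP-D3(BJ)/def2-SVP with the class's median added, give or take 2.3 kcal/mol: it held in eight of ten or more of these steps. Taken as it is, this step's barrier at B3LYP-D3(BJ)/def2-SVP misses the one at ωB97M-V/def2-TZVP by 1.6 kcal/mol; the sum with the median, 80.0 kcal/mol, is 1.4 kcal/mol off, within the allowance. This step is one of the 107 steps counted.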